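The one bond that has to break in `CC(C)[C:2]1=[CH:1][C:6](=O)[C@@H:5]1[Si](C)(C)C>>CC(C)/[C:2]([CH:1]=[C:6]=O)=[CH:5]\[Si](C)(C)C` is C6-C5, and the drawing shows none that has to form between atoms not yet joined. Look at the rest of the four-membered ring and the other changes are plain. C6-C1 rises to a double bond. C2-C5 rises to a double bond. C1-C2 drops to a single bond. C6 keeps its oxygen, C2 keeps the isopropyl group and C5 keeps the trimethylsilyl group, so the chain that comes out runs from the silyl-bearing carbon through C2 and C1 to C6. The step drawn here, read from left to right, is an electrocyclic ring opening of a cyclobutenone to a vinylketene.

Someone who plans syntheses from drawings has three plain things to ask of this step. How high is the barrier to opening the ring? How far does that number differ from one level of theory to another on the very same structures? And where do the two sides of the reaction lie? The saddle point and the minima on both sides were optimised once, at B3LYP-D3(BJ)/def2-SVP in gas phase; every other level here is a single point on those geometries. Unless something else is named, an energy here is an electronic energy at B3LYP-D3(BJ)/def2-SVP in the gas phase, and a barrier is counted from the reactant at its lowest located minimum.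

The differences come ahead of the barriers themselves. Take the level that differs from the geometry's own in its basis set alone: in electronic energy in the gas phase, the change from B3LYP-D3(BJ)/def2-SVP to B3LYP-D3(BJ)/6-31G(d)//B3LYP-D3(BJ)/def2-SVP moves the barrier, counted from the reactant at its lowest located minimum, by 0.1 kcal/mol, which counts as about the same. Now a level that differs in both functional and basis set: in electronic energy in the gas phase, the change from B3LYP-D3(BJ)/def2-SVP to PBE0-D3(BJ)/def2-TZVP//B3LYP-D3(BJ)/def2-SVP raises the barrier, counted from the reactant at its lowest located minimum, by 1.4 kcal/mol. The next level has the basis set of the geometry's own level with another functional: in electronic energy in the gas phase, the change from B3LYP-D3(BJ)/def2-SVP to ωB97X-D/def2-SVP//B3LYP-D3(BJ)/def2-SVP raises the barrier, counted from the reactant at its lowest located minimum, by 5.6 kcal/mol. Last stands the level that joins that functional to the basis set met in the second case: in electronic energy in the gas phase, the change from B3LYP-D3(BJ)/def2-SVP to ωB97X-D/def2-TZVP//B3LYP-D3(BJ)/def2-SVP raises the barrier, counted from the reactant at its lowest located minimum, by 3.7 kcal/mol.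

Now the barriers themselves, in that same order and with the geometry's own level at the head: on the geometries optimised at B3LYP-D3(BJ)/def2-SVP, the saddle point's and those of the minima on both sides, the barrier in electronic energy above the reactant at its lowest located minimum in the gas phase comes to 25.9 kcal/mol at B3LYP-D3(BJ)/def2-SVP, 26.0 kcal/mol at B3LYP-D3(BJ)/6-31G(d), 27.3 kcal/mol at PBE0-D3(BJ)/def2-TZVP, 31.5 kcal/mol at ωB97X-D/def2-SVP and 29.6 kcal/mol at ωB97X-D/def2-TZVP.

That leaves the two ends of the step, the cyclobutenone and the vinylketene. For this pair the calculation has a reaction energy of 0.6 kcal/mol in electronic energy between the separate, relaxed molecules of the two sides at B3LYP-D3(BJ)/def2-SVP in the gas phase. Beside it stands a reaction energy of 1.0 kcal/mol in electronic energy between the separate, relaxed molecules of the two sides at B3LYP-D3(BJ)/6-31G(d)//B3LYP-D3(BJ)/def2-SVP in the gas phase. The next entry is a reaction energy of 3.4 kcal/mol in electronic energy between the separate, relaxed molecules of the two sides at PBE0-D3(BJ)/def2-TZVP//B3LYP-D3(BJ)/def2-SVP in the gas phase. Then comes a reaction energy of 6.2 kcal/mol in electronic energy between the separate, relaxed molecules of the two sides at ωB97X-D/def2-SVP//B3LYP-D3(BJ)/def2-SVP in the gas phase. The last entry is a reaction energy of 3.5 kcal/mol in electronic energy between the separate, relaxed molecules of the two sides at ωB97X-D/def2-TZVP//B3LYP-D3(BJ)/def2-SVP in the gas phase.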